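The forecaster thought of the step as a fragmentation joined to a hydrogen transfer. The drawn reactant `C[CH:5]([C:6](N)=O)[NH:8][NH:4]O` carries a methyl group, the primary amide carbon C6 and the nitrogen N8 on the methine carbon C5. N8 is bonded to N4, and N4 bears a hydroxyl group and the hydrogen H4. On going to the products, C5-C6 breaks, N4-H4 breaks and C6-H4 forms. C6 leaves with its amino group and its oxygen as `NC=O`, and what remains is `C[CH-:5]/[NH+:8]=[N:4]/O`, drawn with a negative formal charge on C5 and a positive one on N8.

The forecaster reasoned that H4, N4, N8, C5 and C6 would have to close into a cycle tighter than such transfers would like. It reasoned that the hydrogen would therefore have an awkward journey from nitrogen to carbon. The forecaster judged the electronic demands to be unfavourable as well. In the forecaster's view the amide carbon would be a poor receiver of a protic hydrogen. The forecaster argued that the charge-separated fragment should be costly without a surrounding medium, and that delocalisation over the two nitrogen atoms would relieve this only in part. It thought that the methyl group on C5 would add a slight penalty to negative charge there. From a costly product and an awkward transfer the forecaster inferred a very high barrier. The forecaster concluded that the transition state should lie late, with the carbon-carbon bond expected to be largely broken and the new bond to hydrogen expected to be still somewhat long but clearly forming.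

Geometry is taken up at the bond that must be given up between the two carbon atoms. The optimised structures show a C5-C6 distance of 1.55 Å at the reactant end of the path and a C5-C6 distance of 2.03 Å at the transition state. The forecast of 2.15 Å for C5-C6 was 0.12 Å too long, which counts as a hit. The travelling hydrogen is followed next from the nitrogen side, where the calculation finds an N4-H4 distance of 1.02 Å at the reactant end of the path and an N4-H4 distance of 1.43 Å at the transition state. On the carbon side the saddle point has a C6-H4 distance of 1.32 Å, against a C6-H4 distance of 1.12 Å at the product end of the path. For this contact, the blind forecast of 1.35 Å for C6-H4 at the transition state was 0.03 Å too long, which counts as a hit.

The cost of reaching that geometry needs a convention: the level is B3LYP-D3(BJ)/def2-SVP in the gas phase and the energies are given in electronic energy, unless something else is named; a barrier is counted from the minimum at the reactant end of the path. The climb from `CC(NNO)C(N)=O` to the saddle point comes out as a 59.2 kcal/mol barrier in electronic energy above the minimum at the reactant end of the path at B3LYP-D3(BJ)/def2-SVP in the gas phase. The blind forecast of 58.0 kcal/mol for the barrier in electronic energy above the minimum at the reactant end of the path at B3LYP-D3(BJ)/def2-SVP in the gas phase was 1.2 kcal/mol too low, which counts as a hit. The two fragments are then reached with a reaction energy in electronic energy between the minima at the two ends of the path at B3LYP-D3(BJ)/def2-SVP in the gas phase that comes to 30.8 kcal/mol.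

How far each bond has come at the saddle point is a question of electron distribution, and here charges are IAO charges and bond orders are Wiberg bond orders in the IAO basis. The hydrogen in flight is bound on its two sides with a bond order of 0.51 for C6-H4 at the transition state and a bond order of 0.39 for N4-H4. For the two bonds that are given up, the bond order of C5-C6 at the transition state, 0.41, and that of N4-H4, 0.39, are about the same. The link from C5 to N8 shows a bond order of 1.24 for C5-N8 at the transition state. Counted as progress, C6-H4 has covered 58% of the way to its product bond order, C5-C6 has covered 55% of the way to its product bond order, and N4-H4 has covered 57% of the way to its product bond order. The calculation also assigns a synchronicity of 0.99 at the transition state, and the path runs in one stage. Over the whole set, on average the three forming and breaking bonds stand at 57% of their change in bond order at the transition state. On the position of the saddle point along the path, the blind forecast that the transition state would be late does not hold: the transition state is central. This step's barrier is better taken from ωB97M-V/def2-TZVP, which on the same geometries gives 66.2 kcal/mol. ωB97M-V/def2-TZVP also gives this step a reaction energy of +36.9 kcal/mol, though there it is not clearly the better level.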